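`O=[C:3]1[CH:1]=[C:6](C(F)(F)F)[CH2:7]1`

Read the groups off the drawing with me: a carbonyl oxygen sits on C3, a trifluoromethyl group sits on C6, C1 bears one hydrogen and C7 bears two, and the reaction as drawn is `O=[C:3]1[CH:1]=[C:6](C(F)(F)F)[CH2:7]1>>O=[C:3]=[CH:1][C:6](C(F)(F)F)=[CH2:7]`. As drawn, from left to right, this step is an electrocyclic ring opening of a cyclobutenone to a vinylketene.

What do you have on the left? The molecule `O=[C:3]1[CH:1]=[C:6](C(F)(F)F)[CH2:7]1` is a four-membered ring of carbon atoms, and the ring runs C3, C1, C6, C7 and back to C3. The carbonyl carbon C3 has two ring neighbours: C1, an alkene carbon, and C7, the methylene carbon. The ring double bond joins C1 to C6. Where does the trifluoromethyl group stand relative to the carbonyl carbon? It stands on C6, the ring atom across from C3, and C6 is bonded to C1 and to C7. Its bond to C6 is there on both sides of the arrow.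

Which bond is lost? C3-C7 breaks: this is the single bond between the carbonyl carbon and the methylene carbon. Does any new bond form between atoms that were apart? None does. What about the other three ring bonds? C3-C1 rises to a double bond. C6-C7 rises to a double bond. C1-C6 drops to a single bond.

What is new in `[CH2:7]=[C:6]([CH:1]=[C:3]=O)C(F)(F)F`? The ring is gone, and an open chain of four carbon atoms stands in its place. C3 now bears two double bonds, one to oxygen and one to C1, and C7 is a methylene end.

Counted from the minimum at the reactant end of the path; in this class one molecule passes through the saddle point; all at B3LYP-D3(BJ)/def2-SVP, geometries and harmonic frequencies too, as an ideal gas at 298.15 K and 1 atm. The Gibbs free energy of activation is the electronic barrier plus the changes in zero-point energy and thermal enthalpy, plus the entropy term, which is minus the temperature times the change in entropy. A correction of -2.0 kcal/mol leads from 25.4 kcal/mol in electronic energy to 23.4 kcal/mol in free energy. One molecule keeps its translation and nearly all its rotation: the entropy term alone comes to -0.3 kcal/mol. 96 reactions counted for the class: a median correction of -1.4 kcal/mol, four in five between -2.0 kcal/mol and -1.0 kcal/mol; here it lies at the lower end of that range. For a further reaction of the class: its electronic barrier less 1.4 kcal/mol, margin 0.6 kcal/mol: enough in at least four of five counted reactions. Here: 24.0 kcal/mol with the median correction, 23.4 kcal/mol by the calculation: 0.6 kcal/mol apart, inside the margin.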